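`FC(F)(F)[C:1]#[N+:8][O-:2].CO/[CH:5]=[CH:9]/[N+](=O)[O-]`

As drawn, the reacting carbon C1 of `FC(F)(F)[C:1]#[N+:8][O-:2]` bears a trifluoromethyl group and is joined by a triple bond to N8. That nitrogen carries a formal positive charge and is bonded in turn to O2, which carries a formal negative charge. The reacting part of this molecule is a chain of three atoms, C1, N8 and O2, and the trifluoromethyl group is its one substituent.

The other reactant, `CO/[CH:5]=[CH:9]/[N+](=O)[O-]`, is built around the double bond C5-C9, drawn with E geometry. C5 bears a methoxy group, attached through its oxygen, and one hydrogen. C9 bears a nitro group, attached through its nitrogen, and one hydrogen. Each carbon of this double bond thus has one substituent other than hydrogen, and the two substituents are different groups.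

Two bonds form between the reactants: C1-C5 joins the trifluoromethyl-bearing carbon to the methoxy-bearing carbon, and O2-C9 joins the terminal oxygen to the nitro-bearing carbon. In the same step C5-C9 drops to a single bond, and C1-N8, drawn triple in the reactant, is drawn double in the product.

The product, `CO[C@H:5]1[C:1](C(F)(F)F)=[N:8][O:2][C@@H:9]1[N+](=O)[O-]`, contains a ring of five atoms, which run in the order O2, N8, C1, C5, C9 and back to O2. The formal charges on N8 and O2 are gone, while those drawn within the nitro group remain. Every substituent stays on its original carbon. The trifluoromethyl group sits on C1, the ring carbon double-bonded to N8. The methoxy group sits on C5, the ring carbon between C1 and C9. The nitro group sits on C9, the ring carbon bonded to O2. The methoxy and nitro groups thus stand on neighbouring ring carbons, each of which keeps its one hydrogen and is drawn as a stereocentre.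

This reaction's class has a card, which rests on 37 reactions of our own computing; each is, as drawn, a 1,3-dipolar cycloaddition of a nitrile oxide to an alkene, and has a path that joins its two ends; all of them pair a nitrile oxide with an (E)-1,2-disubstituted alkene, and have 13 to 16 non-hydrogen atoms in all. At ωB97M-V/def2-TZVP//B3LYP-D3(BJ)/def2-SVP in the gas phase, all energies are electronic; a barrier counts from the separated molecules. From 8.7 kcal/mol to 14.1 kcal/mol run the middle eight tenths of the card's barriers; the median of all is 11.5 kcal/mol. How far such an estimate carries, the members show: left out in turn and given the median of the others, they are missed by 1.8 kcal/mol on the mean; for 65% of them the estimate lies within two kcal/mol. Made without this reaction, the estimate is 11.5 kcal/mol. The barrier from the calculation itself is 17.3 kcal/mol. Among the card's barriers this one lies over the upper end of the span that holds eight of ten. The estimate is 5.8 kcal/mol too low; this miss is larger than the card's mean error, 1.8 kcal/mol. At the saddle point, C1-C5: between 2.10 Å and 2.23 Å in eight of ten of the card's reactions, 2.19 Å by the card's estimate, 2.05 Å in the calculation; O2-C9: between 2.22 Å and 2.42 Å in eight of ten of the card's reactions, 2.31 Å by the card's estimate, 2.35 Å in the calculation. As judged by how far its bonds have changed, the saddle point is early.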